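`C[C:3]#[N+:7][CH2-:5].CC[C:4]#[CH:9]>>CC[C:4]1=[CH:9][CH2:5][N:7]=[C:3]1C`

`c1ccc([C:3]#[N+:7][CH2-:5])cc1.CC[C:4]#[CH:9]>>CC[C:4]1=[CH:9][CH2:5][N:7]=[C:3]1c1ccccc1`

Taken from left to right as drawn, each of the two reactions is a 1,3-dipolar cycloaddition of a nitrile ylide to an alkyne.

One group separates the two reactions: C3 carries a methyl group in the methyl member and a phenyl group in the phenyl member. The left-hand side of each reaction holds two molecules. One is the nitrile ylide, a chain of C3, N7 and C5 with a carbon-nitrogen triple bond, a positive formal charge on N7 and a negative one on C5, a methylene end. The other is the alkyne, with its triple bond between C4, which bears an ethyl group, and the terminal C9. The right-hand side is one neutral molecule with a five-membered ring that holds one nitrogen atom. Around this ring stand C3, C4, C9, C5 and N7. The right-hand side has two bonds that the left-hand side has not: C3-C4 and C5-C9, both new single bonds. No bond is gone. C4-C9 is a triple bond on the left-hand side and a double bond on the right-hand side, and the carbon-nitrogen triple bond is a double bond in the ring. The formal charges are gone. The changed group stands directly on C3 on both sides: on the left-hand side on the carbon of the carbon-nitrogen triple bond, on the right-hand side on the ring carbon between N7 and C4, at one end of the new bond C3-C4.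

What is compared throughout is the reaction energy at B3LYP-D3(BJ)/def2-SVP in the gas phase; the four numbers rest on the structures optimised at B3LYP-D3(BJ)/def2-SVP, on which the harmonic frequencies are computed at the same level; which member has the lower, that is the more negative, reaction energy is said only for differences above 1.0 kcal/mol; one definition serves both members: right-hand side less left-hand side, taken between the separate, relaxed molecules of the two sides; a molecule's zero-point-corrected energy takes in, beside the electronic energy, the energy that its harmonic vibrations keep at absolute zero.

In electronic energy, -93.1 kcal/mol is computed as the reaction energy of the methyl member, -90.7 kcal/mol as that of the phenyl member; the difference comes to 2.4 kcal/mol, and the lower value belongs to the methyl member.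

In the zero-point-corrected energy the methyl member shows a reaction energy of -87.3 kcal/mol, the phenyl member one of -85.0 kcal/mol; the difference comes to 2.3 kcal/mol, and the lower value belongs to the methyl member.

The difference, the phenyl member's reaction energy less the methyl member's, is itself a reaction energy: that of a formal exchange, the phenyl member's reaction run forwards and the methyl member's run backwards.

From electronic energy to the zero-point-corrected energy, +5.8 kcal/mol is the shift of the methyl member's reaction energy and +5.7 kcal/mol that of the phenyl member's; the difference was +2.4 kcal/mol and becomes +2.3 kcal/mol: a change of 0.1 kcal/mol.

From 305 reactions of this class 330 pairs were formed and counted: the median shift of a reaction energy is 5.7 kcal/mol in size, the median change of a difference 0.1 kcal/mol; eight in ten differences change by 0.5 kcal/mol or less; for the 193 pairs that can be ranked in electronic energy, the ranking in the zero-point-corrected energy is the same in 187, reversed in none and too close to call in 6; this pair is one of the pairs counted for the class.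

For a pair of the class that was not counted, take the difference as it stands in electronic energy and use that value in the zero-point-corrected energy: eight pairs out of ten stay within 0.5 kcal/mol; in 187 of the 193 ranked pairs the lower member stays the same; single reaction energies are shifted at least twice as much, 5.7 kcal/mol against 0.1 kcal/mol in the median; what is measured is the change of the kind of energy, not the error of the harmonic treatment.

This pair: a change of 0.1 kcal/mol in the difference, within the 0.5 kcal/mol that covers eight pairs in ten; the methyl member stays the lower member, in electronic energy and in the zero-point-corrected energy.

How often such an estimate holds was counted on some computed cases of the class; for further cases it may hold less often.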